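A: Bonds to make, in the step `CO/[CH:8]=[CH:1]/[CH:3]=[CH:2]/COC/[CH:6]=[CH:4]/F>>CO[C@H:8]1[CH:1]=[CH:3][C@H:2]2COC[C@H:6]2[C@@H:4]1F`: C8-C4 and C2-C6. Two new carbon-carbon bonds form.

B: And what has to break?

A: As drawn, no bond is severed outright. C8-C1, C3-C2 and C4-C6 each drop to a single bond, and C1-C3 rises to a double bond.

B: What hangs on those atoms?

A: C8 carries the methoxy group and C4 carries the fluorine. C2 and C6 are tied together by a chain of carbon, oxygen and carbon. In the product a six-membered ring runs through C8, C1, C3, C2, C6 and C4, and the chain closes a five-membered ring with C2 and C6. As drawn, from left to right, this step is an intramolecular Diels-Alder reaction.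

B: What does the ring fusion look like at the saddle point?

A: There it is cis. The saddle point and the minima on both sides were optimised at B3LYP-D3(BJ)/def2-SVP, and every other level is a single point on those geometries.

B: Two questions are open, then. How high is the barrier at the level of the optimisation, and how far does the number differ at the others?

A: Here the level is B3LYP-D3(BJ)/def2-SVP in the gas phase, energies are told in electronic energy and a barrier is measured from the reactant at its lowest located minimum, save where something else is named. For the closure of C8-C4 and C2-C6, the calculation gives a barrier of 24.6 kcal/mol above the reactant at its lowest located minimum, in electronic energy at B3LYP-D3(BJ)/def2-SVP in the gas phase.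

B: And the single points, one by one?

A: The first yields a barrier of 26.6 kcal/mol above the reactant at its lowest located minimum, in electronic energy at M06-2X/6-31G(d)//B3LYP-D3(BJ)/def2-SVP in the gas phase. Next comes a barrier of 24.3 kcal/mol above the reactant at its lowest located minimum, in electronic energy at PBE0-D3(BJ)/def2-TZVP//B3LYP-D3(BJ)/def2-SVP in the gas phase. The third brings a barrier of 28.7 kcal/mol above the reactant at its lowest located minimum, in electronic energy at ωB97X-D/def2-SVP//B3LYP-D3(BJ)/def2-SVP in the gas phase. The fourth ends the series with a barrier of 31.0 kcal/mol above the reactant at its lowest located minimum, in electronic energy at ωB97X-D/def2-TZVP//B3LYP-D3(BJ)/def2-SVP in the gas phase.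

B: What about the step as a whole, from one end to the other?

A: At the level of the optimisation, the step has a reaction energy that comes to -33.2 kcal/mol between the reactant and the product, each at its lowest located minimum, in electronic energy at B3LYP-D3(BJ)/def2-SVP in the gas phase. The first single point yields a reaction energy that comes to -39.9 kcal/mol between the reactant and the product, each at its lowest located minimum, in electronic energy at M06-2X/6-31G(d)//B3LYP-D3(BJ)/def2-SVP in the gas phase. The second brings a reaction energy that comes to -38.8 kcal/mol between the reactant and the product, each at its lowest located minimum, in electronic energy at PBE0-D3(BJ)/def2-TZVP//B3LYP-D3(BJ)/def2-SVP in the gas phase. The third has a reaction energy that comes to -40.6 kcal/mol between the reactant and the product, each at its lowest located minimum, in electronic energy at ωB97X-D/def2-SVP//B3LYP-D3(BJ)/def2-SVP in the gas phase. The fourth ends with a reaction energy that comes to -36.2 kcal/mol between the reactant and the product, each at its lowest located minimum, in electronic energy at ωB97X-D/def2-TZVP//B3LYP-D3(BJ)/def2-SVP in the gas phase.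

B: Back to the barrier. How far does each single point stand from the level of the optimisation?

A: Taking them in the same order, set against B3LYP-D3(BJ)/def2-SVP, M06-2X/6-31G(d)//B3LYP-D3(BJ)/def2-SVP raises the barrier, counted from the reactant at its lowest located minimum, by 2.0 kcal/mol; both barriers are in electronic energy in the gas phase. For the second, set against B3LYP-D3(BJ)/def2-SVP, PBE0-D3(BJ)/def2-TZVP//B3LYP-D3(BJ)/def2-SVP moves the barrier, counted from the reactant at its lowest located minimum, by 0.3 kcal/mol: the two values count as about the same; both barriers are in electronic energy in the gas phase.

B: And the remaining two?

A: For the third, set against B3LYP-D3(BJ)/def2-SVP, ωB97X-D/def2-SVP//B3LYP-D3(BJ)/def2-SVP raises the barrier, counted from the reactant at its lowest located minimum, by 4.1 kcal/mol; both barriers are in electronic energy in the gas phase. For the fourth, set against B3LYP-D3(BJ)/def2-SVP, ωB97X-D/def2-TZVP//B3LYP-D3(BJ)/def2-SVP raises the barrier, counted from the reactant at its lowest located minimum, by 6.4 kcal/mol; both barriers are in electronic energy in the gas phase.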